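Let's start with the drawing. On one side we have `C[C:9]1([NH2:3])C[CH2:4]1`, a cyclopropane ring whose C9 carries a methyl group and the amino group with N3, and next to C9 in the ring sits the methylene carbon C4. On the other side stands `[H]/[N:7]=[N:1]\[H]`, with its nitrogen-nitrogen double bond N1-N7 and one hydrogen on each nitrogen. The product we are heading for is `[H]/N=C(\C)CCNN`.

What must change? The hydrogen on N3 passes to N7: N3-H3 breaks and N7-H3 forms. C4 leaves C9 and binds N1: C4-C9 breaks, which opens the ring, and C4-N1 forms. C9-N3 rises to a double bond, and N1-N7 drops to a single bond. At the saddle point the reacting atoms form a ring of six atoms.

We optimise the saddle point and the minima on both sides at B3LYP-D3(BJ)/def2-SVP in the gas phase, and every other level we take up is a single point on those geometries. Two questions stand open. How high is this saddle point, and how far does that number differ from level to level?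

The level is B3LYP-D3(BJ)/def2-SVP in the gas phase and the energies are given in electronic energy, unless something else is named; a barrier is counted from the separated molecules. For this step the calculation has a barrier in electronic energy above the separated molecules at B3LYP-D3(BJ)/def2-SVP in the gas phase that comes to 29.1 kcal/mol.

Next we strike the dispersion term from the energy and keep the geometries, which gives a barrier in electronic energy above the separated molecules at B3LYP/def2-SVP//B3LYP-D3(BJ)/def2-SVP in the gas phase that comes to 34.1 kcal/mol. At B3LYP-D3(BJ)/def2-SVP, in electronic energy, the D3(BJ) dispersion term lowers the barrier, counted from the separated molecules, by 5.0 kcal/mol.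

Now we write a different level on the board and ask again how high the saddle point stands. On the same geometries we arrive at a barrier in electronic energy above the separated molecules at M06-2X/def2-TZVP//B3LYP-D3(BJ)/def2-SVP in the gas phase that comes to 44.0 kcal/mol. Set against B3LYP-D3(BJ)/def2-SVP, M06-2X/def2-TZVP//B3LYP-D3(BJ)/def2-SVP raises the barrier, counted from the separated molecules, by 14.9 kcal/mol, both in electronic energy in the gas phase.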